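On seeing `CC(C)/[C:2](C)=[S+:1]/[O-:3].CC(=O)[C:7]#[CH:8]>>CC(=O)[C:7]1=[CH:8][O:3][S:1][C@:2]1(C)C(C)C`, the forecaster reasoned that the negatively charged O3 should be the nucleophilic end of the three-atom unit. The step drawn here, read from left to right, is a 1,3-dipolar cycloaddition of a sulfine (a thiocarbonyl oxide) to an alkyne. Partner A is `C/[C:2](=[S+:1]\[O-:3])C(C)C`, which bears S1, C2 and O3, and partner B is `[CH:8]#[C:7]C(C)=O`, which bears C7 and C8. As drawn, S1 stands between C2 and O3, with the formal positive charge on S1 and the formal negative charge on O3. C2 bears a methyl and an isopropyl group, C7 bears the acetyl group, and C8 is the terminal carbon of the alkyne. Two bonds form, C2-C7 and O3-C8, and the new ring of `CC(=O)[C:7]1=[CH:8][O:3][S:1][C@:2]1(C)C(C)C` holds C2, C7, C8, O3 and S1. C2-S1 drops to a single bond, and C7-C8 drops to a double bond.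

The forecaster reasoned that the acetyl group on C7 should withdraw electron density from the alkyne and make the remote carbon C8 the electrophilic site. The forecaster concluded that O3 should therefore reach for C8 ahead of any bonding at C2. It assumed that C2 would trail in its bonding to C7 because C2 would have to become a quaternary carbon bearing both alkyl groups. At the saddle point the carbon-carbon distance should therefore be the longer of the two forming contacts. The oxygen-carbon contact should be the tighter one. The forecaster argued that bending the linear triple bond should make the alkyne a sluggish reactant, and that the substituted C2 should add a further cost. The forecaster reasoned that the acetyl group and the charge match between O3 and C8 should lower that cost. It guessed a barrier above the van der Waals complex by weighing these opposing effects. The forecaster judged that one bond fairly advanced and the other still long would place the transition state centrally on the path.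

The calculation can now be set beside this reasoning one item at a time. The search ends at a saddle point with a single imaginary frequency of 401i cm-1. The path has a single stage. The reacting atoms form a ring of five atoms there. C2-C7 makes up 10% of the stretching of the two forming bonds in the imaginary mode, and O3-C8 makes up 90% of the stretching of the two forming bonds in the imaginary mode.

The optimised structure has C2-C7 at 2.76 Å at the transition state. The forecast of 2.45 Å for C2-C7 came out 0.31 Å too short. For the oxygen-carbon contact, the same structure shows O3-C8 at 1.72 Å. The forecast of 2.05 Å for O3-C8 came out 0.33 Å too long. The closed ring carries C2-C7 at 1.53 Å at the product end of the path and O3-C8 at 1.33 Å.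

To say how far each bond has come, by bond order is meant the Wiberg bond order in the IAO basis, by charge the IAO charge, at B3LYP-D3(BJ)/def2-SVP. The two forming bonds show a bond order of 0.14 for C2-C7 at the transition state and a bond order of 0.56 for O3-C8. The existing bonds show a bond order of 1.42 for C2-S1, a bond order of 2.27 for C7-C8 and a bond order of 1.03 for S1-O3. C2-C7 has made 14% of its change in bond order, and O3-C8 has made 48% of its change in bond order. On average the two forming bonds stand at 31% of their change in bond order; the same structure has a synchronicity of 0.47 at the transition state. The blind forecast that the transition state would be central does not hold: this is an early transition state.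

Between the partners, partner A has given up 0.23 e of charge at the transition state, and partner B has taken up 0.23 e of charge at the transition state. The frontier orbitals supply one further comparison: the gap from the HOMO of partner B to the LUMO of partner A at B3LYP-D3(BJ)/def2-SVP, 5.7 eV, is larger than the gap from the HOMO of partner A to the LUMO of partner B at B3LYP-D3(BJ)/def2-SVP, 4.5 eV.

Turning to energy, unless something else is named, an energy here is an electronic energy at M06-2X/def2-TZVP on geometries from B3LYP-D3(BJ)/def2-SVP in the gas phase, and a barrier is counted from the complex of the two partners. Reshaping the partners has its price: the electronic distortion energy of partner A at B3LYP-D3(BJ)/def2-SVP in the gas phase, 11.5 kcal/mol, and that of partner B, 12.4 kcal/mol, are about the same. The calculation also finds an electronic interaction energy of -18.9 kcal/mol between the two distorted partners at the transition state at B3LYP-D3(BJ)/def2-SVP in the gas phase. The step as a whole comes with a -48.9 kcal/mol reaction energy in electronic energy between the minima at the two ends of the path at M06-2X/def2-TZVP//B3LYP-D3(BJ)/def2-SVP in the gas phase.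

The height of the barrier is the last item. The barrier in electronic energy above the complex of the two partners in the gas phase, always with the saddle point and the minima on both sides as optimised at B3LYP-D3(BJ)/def2-SVP, comes to 15.3 kcal/mol at B3LYP-D3(BJ)/def2-SVP, 15.1 kcal/mol at B3LYP-D3(BJ)/6-31G(d), 19.3 kcal/mol at PBE0-D3(BJ)/def2-TZVP, 24.3 kcal/mol at ωB97M-V/def2-TZVP and 23.8 kcal/mol at M06-2X/def2-TZVP. The blind forecast of 22.0 kcal/mol for the barrier in electronic energy above the complex of the two partners at M06-2X/def2-TZVP//B3LYP-D3(BJ)/def2-SVP in the gas phase came out 1.8 kcal/mol too low, which counts as a hit.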